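The reactant `C[C@H:6]1[CH2:1][O:3]1` is a three-membered ring of two carbons and one oxygen. C6 carries a methyl group and the hydrogen H6, and it is bonded to both O3 and C1. C1 is a methylene carbon, bonded to O3 as well. In the product `C[C-:6]=[O+:3][CH3:1]` the chain runs from the methyl group through C6 and O3 to C1, which has become a methyl group of its own; C6 is drawn with a negative formal charge and O3 with a positive one. Written with its labels, the step is `C[C@@H:6]1[O:3][CH2:1]1>>C[C-:6]=[O+:3][CH3:1]`.

Reading the two drawings against each other gives the list of changes. C6-C1 breaks, and with it the ring opens. C6-H6 breaks and C1-H6 forms, so the hydrogen passes from the substituted carbon to the methylene carbon. C6-O3, drawn single in the ring, rises to a double bond. At the saddle point three of the four named atoms form a ring, and one of the changing bonds lies outside it.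

What the drawings leave open is the cost. How high is the barrier for a step that opens the carbon-carbon bond and shifts a hydrogen in the same act? How does the answer depend on the level chosen for the energy? The saddle point and the minima on both sides were optimised at B3LYP-D3(BJ)/def2-SVP; every other level enters as a single point on those structures. On conventions, barriers are counted from the minimum at the reactant end of the path; unless something else is named they are given in electronic energy, in the gas phase, at B3LYP-D3(BJ)/def2-SVP.

For the geometry's own level the calculation finds a barrier in electronic energy above the minimum at the reactant end of the path at B3LYP-D3(BJ)/def2-SVP in the gas phase that comes to 78.5 kcal/mol. The product end lies at a reaction energy in electronic energy between the minima at the two ends of the path at B3LYP-D3(BJ)/def2-SVP in the gas phase that comes to 44.4 kcal/mol.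

The nearest variant by name leaves out the dispersion correction and yields a barrier in electronic energy above the minimum at the reactant end of the path at B3LYP/def2-SVP//B3LYP-D3(BJ)/def2-SVP in the gas phase that comes to 78.8 kcal/mol. For this term, at B3LYP-D3(BJ)/def2-SVP, in electronic energy, the D3(BJ) dispersion term moves the barrier, counted from the minimum at the reactant end of the path, by 0.3 kcal/mol, which counts as about the same.

Next in the sequence comes a level with another functional and another basis set, with a barrier in electronic energy above the minimum at the reactant end of the path at M06-2X/def2-TZVP//B3LYP-D3(BJ)/def2-SVP in the gas phase that comes to 78.3 kcal/mol. Against the starting level, going from B3LYP-D3(BJ)/def2-SVP to M06-2X/def2-TZVP//B3LYP-D3(BJ)/def2-SVP, in electronic energy in the gas phase, moves the barrier, counted from the minimum at the reactant end of the path, by 0.2 kcal/mol, which counts as about the same. Its value for the product end is a reaction energy in electronic energy between the minima at the two ends of the path at M06-2X/def2-TZVP//B3LYP-D3(BJ)/def2-SVP in the gas phase that comes to 47.0 kcal/mol.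

The remaining level returns a barrier in electronic energy above the minimum at the reactant end of the path at ωB97M-V/def2-TZVP//B3LYP-D3(BJ)/def2-SVP in the gas phase that comes to 76.6 kcal/mol, alongside a reaction energy in electronic energy between the minima at the two ends of the path at ωB97M-V/def2-TZVP//B3LYP-D3(BJ)/def2-SVP in the gas phase that comes to 44.6 kcal/mol. For the barrier of this one saddle point, going from B3LYP-D3(BJ)/def2-SVP to ωB97M-V/def2-TZVP//B3LYP-D3(BJ)/def2-SVP, in electronic energy in the gas phase, lowers the barrier, counted from the minimum at the reactant end of the path, by 1.9 kcal/mol.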